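The reaction as drawn, `CC(=O)N(C)[C:1]1=[C:8](C(F)(F)F)[C@@H:6]2CC[C@H:3]1[C:2]2=[O:9]>>CC(=O)N(C)[C:1]1=[CH:3]CC[CH:6]=[C:8]1C(F)(F)F.[C-:2]#[O+:9]`, starts from a bicyclic ketone in which C1 bears an amide nitrogen carrying a methyl and an acetyl group, and C8 bears a trifluoromethyl group. As drawn, from left to right, this step is a cheletropic loss of carbon monoxide from a cyclic ketone to a diene. C1 and C8 are joined by the one carbon-carbon double bond of the reactant. Next to them stand C3 and C6, the two ring-junction carbons: C3 is bonded to C1, C6 is bonded to C8, and each bears one hydrogen. A chain of two methylene groups links C3 to C6 on one side, and the pair C1 and C8 links them on the other. These atoms make up a six-membered ring. C2, the carbonyl carbon, spans that ring as a one-atom bridge, bonded to C3 and to C6 and doubly bonded to O9, and it carries no further substituent. C6-C2 breaks and C3-C2 breaks, and these two changes release C2 and O9 as a separate molecule, carbon monoxide, `[C-:2]#[O+:9]`. C2-O9, drawn double in the ketone, is drawn triple in that molecule, where C2 bears a formal negative charge and O9 a formal positive one. In the same step C1-C3 rises to a double bond, C6-C8 rises to a double bond, and C8-C1 drops to a single bond. No bond forms between atoms that were unbonded in the reactant. What is new in the six-membered ring of the diene `CC(=O)N(C)[C:1]1=[CH:3]CC[CH:6]=[C:8]1C(F)(F)F` is its pair of double bonds, linked through C8-C1, with one hydrogen on each of the end carbons C3 and C6. B3LYP-D3(BJ)/def2-SVP, gas phase, for energies, geometries and harmonic frequencies alike; in this class one molecule passes through the saddle point, and both barriers count from the reactant at its lowest located minimum. The energy that vibrations keep at absolute zero, the zero-point energy, differs between starting point and saddle point: that difference is added. 37.3 kcal/mol in electronic energy, 34.5 kcal/mol with zero-point energy: a correction of -2.8 kcal/mol. 383 reactions counted for the class: a median correction of -2.5 kcal/mol, four in five between -2.8 kcal/mol and -2.3 kcal/mol. Taking 2.5 kcal/mol off the electronic barrier of each of these reactions gave the one with zero-point energy to within 0.3 kcal/mol in at least four cases in five: the margin to keep. Here: 37.3 kcal/mol less 2.5 kcal/mol leaves 34.8 kcal/mol, against 34.5 kcal/mol computed: 0.3 kcal/mol apart, inside the margin.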